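Look at the step as it stands on the board: `C=C/[CH:7]=[N+:2](/C)[O-:5].COC[C:9](C)=[CH2:1]>>C=C[C@H:7]1[N:2](C)[O:5][C@:9](C)(COC)[CH2:1]1`. Take the left partner. C7 carries a vinyl group and one hydrogen, and a double bond ties it to N2. N2 carries a methyl group and O5, and you can see the formal charges there: plus on N2, minus on O5. Now the right partner. C9 carries a methyl group and a methoxymethyl group, and a double bond ties it to C1, a bare methylene end. So four atoms matter here: C7 and O5 at the two ends of the unit C7, N2, O5, and C1 and C9 at the two ends of the alkene.

The step drawn here, read from left to right, is a 1,3-dipolar cycloaddition of a nitrone to an alkene.

Read across the arrow. C7 is joined to C1 and O5 is joined to C9, so two bonds form and a ring closes. Count round the ring of the product and you reach five atoms. Its sequence runs C7, N2, O5, C9, C1. C7-N2 drops to a single bond, and so does C1-C9. You find the vinyl group again on C7, the methyl and methoxymethyl groups again on C9, and the methyl group again on N2, and the formal charges are gone. C7 and C9 are stereocentres as drawn. At the transition state the reacting atoms form a ring of five atoms, and the shape is exo, with the methyl group on C9 as the reference group.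

Let us walk the path from the reactant end to the product end, and you need the footing of the numbers for that. Here the level is B3LYP-D3(BJ)/def2-SVP in the gas phase, energies are told in electronic energy and a barrier is measured from the complex of the two partners, save where something else is named. Bond orders are Wiberg bond orders in the IAO basis. Along the path the bonds change in one stage.

Now put your eye on C7-C1 and O5-C9: once 4% of the stretch of the path in which the bonds change lies behind, the electronic energy at B3LYP-D3(BJ)/def2-SVP in the gas phase has come to 7.1 kcal/mol above the complex of the two partners; C7-C1 measures 2.73 Å (bond order 0.05), O5-C9 measures 2.51 Å (0.06).

How high is the transition state? The calculation gives an 18.2 kcal/mol barrier in electronic energy above the complex of the two partners at B3LYP-D3(BJ)/def2-SVP in the gas phase. Beside that stands a 20.4 kcal/mol barrier in electronic energy above the complex of the two partners at ωB97M-V/def2-TZVP//B3LYP-D3(BJ)/def2-SVP in the gas phase.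

And where on the path does the transition state lie? 52% of the stretch of the path in which the bonds change lies before the transition state.

How far have the two forming bonds come there? At the transition state the two forming bonds stand, on average, at 41% of their change in bond order; under 40% counts as early and over 60% as late, so it is central; the per cent of the stretch measures something else, the place on the way.

Look again at C7-C1 and O5-C9: once 74% of the stretch of the path in which the bonds change lies behind, the electronic energy at B3LYP-D3(BJ)/def2-SVP in the gas phase has come to 10.1 kcal/mol above the complex of the two partners; C7-C1 measures 1.85 Å (bond order 0.75), O5-C9 measures 1.88 Å (0.60).

Mind you, the point at 74% of that stretch is not the path's end: its energy stands 23.9 kcal/mol above the minimum at the product end of the path. For the step as drawn, the calculation finds a -13.8 kcal/mol reaction energy in electronic energy between the minima at the two ends of the path at B3LYP-D3(BJ)/def2-SVP in the gas phase.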